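Start with the groups as drawn in `C/[C:4](N)=[CH:9]\[N:2]=[CH2:1]`. C4 carries a methyl group and an amino group and is double-bonded to C9, which bears one hydrogen. C9 is singly bonded to N2, and N2 is double-bonded to C1, an unsubstituted methylene end. The chain therefore runs C4, C9, N2, C1, with two double bonds separated by one single bond.

In the product `C[C:4]1(N)[CH2:1][N:2]=[CH:9]1` the two ends of that chain are joined. C4-C1 forms. C4-C9 drops to a single bond, C9-N2 rises to a double bond, and C1-N2 drops to a single bond. C4 ends up with four substituents: the methyl group, the amino group, C1 and C9. At the saddle point the reacting atoms form a ring of four atoms, the same four that make up the chain.

The structures of the saddle point and of the minima on both sides were optimised at B3LYP-D3(BJ)/def2-SVP in the gas phase. The other levels are single points on those structures. For somebody who wants to quote a barrier for this ring closure, the practical questions are these. How high is the climb from the open chain to the saddle point? How much does that number move when the dispersion term is left out? How much does it move on going over to ωB97M-V/def2-TZVP? And what does the closed ring cost against the open chain at each level?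

A word on conventions: what follows is electronic energy at B3LYP-D3(BJ)/def2-SVP in the gas phase wherever nothing else is named, with each barrier counted from the minimum at the reactant end of the path.

The shifts come before the barriers. With the dispersion term left out, in electronic energy in the gas phase, the change from B3LYP-D3(BJ)/def2-SVP to B3LYP/def2-SVP//B3LYP-D3(BJ)/def2-SVP moves the barrier, counted from the minimum at the reactant end of the path, by 0.3 kcal/mol, which counts as about the same. For the other single point, in electronic energy in the gas phase, the change from B3LYP-D3(BJ)/def2-SVP to ωB97M-V/def2-TZVP//B3LYP-D3(BJ)/def2-SVP lowers the barrier, counted from the minimum at the reactant end of the path, by 1.3 kcal/mol.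

Now the barriers themselves, in the same order of levels. The geometry's own level puts a 36.3 kcal/mol barrier in electronic energy above the minimum at the reactant end of the path at B3LYP-D3(BJ)/def2-SVP in the gas phase in front of the closure. The next entry is a 36.5 kcal/mol barrier in electronic energy above the minimum at the reactant end of the path at B3LYP/def2-SVP//B3LYP-D3(BJ)/def2-SVP in the gas phase. The third is a 35.0 kcal/mol barrier in electronic energy above the minimum at the reactant end of the path at ωB97M-V/def2-TZVP//B3LYP-D3(BJ)/def2-SVP in the gas phase.

That leaves the energy of the ring against the chain. The optimised minima are separated by a reaction energy of 11.7 kcal/mol in electronic energy between the minima at the two ends of the path at B3LYP-D3(BJ)/def2-SVP in the gas phase. The single point that goes with it comes out as a reaction energy of 11.7 kcal/mol in electronic energy between the minima at the two ends of the path at B3LYP/def2-SVP//B3LYP-D3(BJ)/def2-SVP in the gas phase. The remaining level has a reaction energy of 4.9 kcal/mol in electronic energy between the minima at the two ends of the path at ωB97M-V/def2-TZVP//B3LYP-D3(BJ)/def2-SVP in the gas phase.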